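`Fc1cc(F)cc(/[CH:8]=[CH:9]/[CH2:7][B:6](Cl)Cl)c1`

Two chlorine atoms sit on the boron B6 in `Fc1cc(F)cc(/[CH:8]=[CH:9]/[CH2:7][B:6](Cl)Cl)c1`, and B6 is bonded to the methylene carbon C7. C7 is joined to C9, C9 carries a double bond to C8, and C8 bears a phenyl ring with fluorine atoms at both meta positions. As drawn, the whole change is `Fc1cc(F)cc(/[CH:8]=[CH:9]/[CH2:7][B:6](Cl)Cl)c1>>Fc1cc(F)cc([C@H:8]([CH:9]=[CH2:7])[B:6](Cl)Cl)c1`. B6-C8 forms, B6-C7 breaks, C7-C9 rises to a double bond and C9-C8 drops to a single bond.

As drawn, from left to right, this step is a 1,3-borotropic shift of an allylboron compound.

The forecaster reasoned that the chlorine atoms would donate lone-pair density into the empty orbital on boron. The forecaster mistakenly took that donation to make boron less electrophilic than an alkyl-substituted boron, though the chlorine atoms in fact make it more Lewis acidic overall, and expected the donation to push the barrier upward. The forecaster judged that the aryl ring at C8 would help somewhat from its benzylic position. The two meta fluorines were expected to limit that help. On the energy of the step, the forecaster reasoned that the product would give up the conjugation of the double bond with the ring. It argued that the terminal alkene would be less stable than the internal one. The linear isomer should remain the more stable and the step should run uphill.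

Numbers need a convention: the level is ωB97M-V/def2-TZVP//B3LYP-D3(BJ)/def2-SVP in the gas phase and the energies are given in electronic energy, unless something else is named; a barrier is counted from the reactant at its lowest located minimum. On that footing the calculation arrives at a 22.6 kcal/mol barrier in electronic energy above the reactant at its lowest located minimum at ωB97M-V/def2-TZVP//B3LYP-D3(BJ)/def2-SVP in the gas phase. The blind forecast of 24.0 kcal/mol for the barrier in electronic energy above the reactant at its lowest located minimum at ωB97M-V/def2-TZVP//B3LYP-D3(BJ)/def2-SVP in the gas phase lies 1.4 kcal/mol over the calculated value and counts as a hit.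

What this figure means depends on the kind of energy. With zero-point energy included, the step has a 22.2 kcal/mol barrier in electronic energy with zero-point energy above the reactant at its lowest located minimum at ωB97M-V/def2-TZVP//B3LYP-D3(BJ)/def2-SVP in the gas phase. The enthalpy of activation is the enthalpy difference between the transition state and the reactant, which includes zero-point and thermal energy at constant pressure. For this step the computed value is a 21.6 kcal/mol barrier in enthalpy above the reactant at its lowest located minimum at ωB97M-V/def2-TZVP//B3LYP-D3(BJ)/def2-SVP in the gas phase.

Free energy comes next, where the harmonic treatment yields a 24.5 kcal/mol barrier in free energy (harmonic, 1 atm) above the reactant at its lowest located minimum at ωB97M-V/def2-TZVP//B3LYP-D3(BJ)/def2-SVP in the gas phase. Going from electronic energy to free energy (harmonic, 1 atm) at B3LYP-D3(BJ)/def2-SVP in the gas phase raises the barrier, counted from the reactant at its lowest located minimum, by 1.9 kcal/mol. The treatment of the low modes after Grimme gives a 23.4 kcal/mol barrier in free energy (low modes after Grimme, 1 atm) above the reactant at its lowest located minimum at ωB97M-V/def2-TZVP//B3LYP-D3(BJ)/def2-SVP in the gas phase. Going from electronic energy to free energy (low modes after Grimme, 1 atm) at B3LYP-D3(BJ)/def2-SVP in the gas phase moves the barrier, counted from the reactant at its lowest located minimum, by 0.8 kcal/mol, which counts as about the same. With the molar standard state, the harmonic treatment gives a 24.5 kcal/mol barrier in free energy (harmonic, 1 M) above the reactant at its lowest located minimum at ωB97M-V/def2-TZVP//B3LYP-D3(BJ)/def2-SVP in the gas phase. The same standard state with the Grimme treatment gives a 23.4 kcal/mol barrier in free energy (low modes after Grimme, 1 M) above the reactant at its lowest located minimum at ωB97M-V/def2-TZVP//B3LYP-D3(BJ)/def2-SVP in the gas phase.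

A second starting point for the count is the structure from which the path itself begins, and from it the calculation has a 22.6 kcal/mol barrier in electronic energy above the minimum at the reactant end of the path at ωB97M-V/def2-TZVP//B3LYP-D3(BJ)/def2-SVP in the gas phase.

Where does the step lead? The path ends at a reaction energy in electronic energy between the minima at the two ends of the path at ωB97M-V/def2-TZVP//B3LYP-D3(BJ)/def2-SVP in the gas phase that comes to 4.7 kcal/mol. The relaxed molecules show a reaction energy in electronic energy between the separate, relaxed molecules of the two sides at ωB97M-V/def2-TZVP//B3LYP-D3(BJ)/def2-SVP in the gas phase that comes to 4.6 kcal/mol. The geometry method has a reaction energy in electronic energy between the minima at the two ends of the path at B3LYP-D3(BJ)/def2-SVP in the gas phase that comes to 6.2 kcal/mol. The blind forecast of 4.0 kcal/mol for the reaction energy in electronic energy between the separate, relaxed molecules of the two sides at ωB97M-V/def2-TZVP//B3LYP-D3(BJ)/def2-SVP in the gas phase lies 0.6 kcal/mol under the calculated value and counts as a hit.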